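What stands at the reacting atoms? In `[CH3:8][OH:5].COC(C[C:9](C)=[O:1])OC>>[CH2:8]=[O:5].COC(C[C@@H:9](C)[OH:1])OC`, C8 carries O5 and three hydrogens, H8 among them, and O5 carries H5. C9 carries the carbonyl oxygen O1, a methyl group and a methylene that leads on to a carbon with two methoxy groups.

Which bonds change? H8-C8 breaks and O5-H5 breaks, while H8-C9 forms and H5-O1 forms. C8-O5 rises to a double bond and C9-O1 drops to a single bond. As drawn, from left to right, this step is an uncatalysed transfer of two hydrogens from an alcohol to a carbonyl group.

What might the structures alone promise? The blind forecaster reasoned that the transfer would have no metal or acid to polarise the carbonyl. It reasoned that the transfer would have to stretch a strong carbon-hydrogen bond on C8 and push electron density into the ketone at once. The forecaster judged C9 to be no more electrophilic than an ordinary ketone carbon. The forecaster reasoned that methanol would be a poor hydride donor because it would yield destabilised formaldehyde. Reducing a dialkyl ketone to a secondary alcohol should be only modestly favourable. The forecaster concluded that the exchange would be uphill.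

How high is the climb? Unless something else is named, an energy here is an electronic energy at ωB97M-V/def2-TZVP on geometries from B3LYP-D3(BJ)/def2-SVP in the gas phase, and a barrier is counted from the separated molecules. The calculation finds a 31.6 kcal/mol barrier in electronic energy above the separated molecules at ωB97M-V/def2-TZVP//B3LYP-D3(BJ)/def2-SVP in the gas phase. The blind forecast of 38.0 kcal/mol for the barrier in electronic energy above the separated molecules at ωB97M-V/def2-TZVP//B3LYP-D3(BJ)/def2-SVP in the gas phase was 6.4 kcal/mol too high.

What does the kind of energy do to that figure? Vibrations at their zero point enter first, with a 29.4 kcal/mol barrier in electronic energy with zero-point energy above the separated molecules at ωB97M-V/def2-TZVP//B3LYP-D3(BJ)/def2-SVP in the gas phase. The step then shows a 28.1 kcal/mol barrier in enthalpy above the separated molecules at ωB97M-V/def2-TZVP//B3LYP-D3(BJ)/def2-SVP in the gas phase. The free energy is the next stop, with a 42.1 kcal/mol barrier in free energy (harmonic, 1 atm) above the separated molecules at ωB97M-V/def2-TZVP//B3LYP-D3(BJ)/def2-SVP in the gas phase. The treatment of low modes after Grimme gives each vibration an entropy between that of a harmonic oscillator and that of a free rotor, closer to the rotor the softer the vibration, while zero-point energy and enthalpy stay harmonic. That treatment gives a 42.1 kcal/mol barrier in free energy (low modes after Grimme, 1 atm) above the separated molecules at ωB97M-V/def2-TZVP//B3LYP-D3(BJ)/def2-SVP in the gas phase. A change of standard state brings a 40.2 kcal/mol barrier in free energy (harmonic, 1 M) above the separated molecules at ωB97M-V/def2-TZVP//B3LYP-D3(BJ)/def2-SVP in the gas phase and a 40.2 kcal/mol barrier in free energy (low modes after Grimme, 1 M) above the separated molecules at ωB97M-V/def2-TZVP//B3LYP-D3(BJ)/def2-SVP in the gas phase.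

From where is all this counted? So far every barrier has stood on the separated molecules. The complex of the two partners offers a second starting point. From it the calculation has a 39.3 kcal/mol barrier in electronic energy above the complex of the two partners at ωB97M-V/def2-TZVP//B3LYP-D3(BJ)/def2-SVP in the gas phase. The same zero gives a 37.6 kcal/mol barrier in free energy (low modes after Grimme, 1 atm) above the complex of the two partners at ωB97M-V/def2-TZVP//B3LYP-D3(BJ)/def2-SVP in the gas phase. How far apart do the two zeros lie? Counted from the complex of the two partners the barrier in electronic energy at B3LYP-D3(BJ)/def2-SVP in the gas phase is 12.8 kcal/mol higher than counted from the separated molecules. Keep basis-set superposition in mind: with a double-zeta basis, partners that sit close use each other's basis functions, so the complex and the saddle point both come out a few kcal/mol too low relative to the separated molecules.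

Where does the step lead? The path has a reaction energy in electronic energy between the minima at the two ends of the path at ωB97M-V/def2-TZVP//B3LYP-D3(BJ)/def2-SVP in the gas phase that comes to 10.1 kcal/mol. It also shows a reaction energy in electronic energy between the minima at the two ends of the path at B3LYP-D3(BJ)/def2-SVP in the gas phase that comes to 11.7 kcal/mol. The step has a reaction energy in electronic energy between the separate, relaxed molecules of the two sides at ωB97M-V/def2-TZVP//B3LYP-D3(BJ)/def2-SVP in the gas phase that comes to 7.7 kcal/mol. The blind forecast of 5.0 kcal/mol for the reaction energy in electronic energy between the separate, relaxed molecules of the two sides at ωB97M-V/def2-TZVP//B3LYP-D3(BJ)/def2-SVP in the gas phase was 2.7 kcal/mol too low.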